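`COc1cccc([C@H:7]([CH2:3][CH:8]=[CH2:4])[CH:2]=[CH2:9])c1`

The methoxyphenyl ring sits on C7, and it is the one substituent on the six carbons that react. C7 also carries a hydrogen, a vinyl group made of C2 and C9, and an allyl group made of C3, C8 and C4. The step as drawn is `COc1cccc([C@H:7]([CH2:3][CH:8]=[CH2:4])[CH:2]=[CH2:9])c1>>COc1cccc(/[CH:7]=[CH:2]/[CH2:9][CH2:4][CH:8]=[CH2:3])c1`. C4-C9 forms as a new bond and C3-C7 breaks. C2-C9 and C4-C8 each drop to a single bond, while C7-C2 and C8-C3 each rise to a double bond. In the drawn product the methoxyphenyl ring stands on the double bond at C7.

As drawn, from left to right, this step is a Cope rearrangement.

From the structures one would expect the aryl group on C7 to stabilise partial radical character there. The forecaster reasoned that C3-C7 should stretch before C4-C9 tightens. The forecaster pictured a parent hexadiene perturbed by one aryl group at an allylic position. The forecaster reasoned that the cyclic array of six carbons would keep the transition state central. The forecaster assumed that a boat arrangement would carry a penalty over a chair, and it expected the aryl group to lower the barrier of the parent hexadiene. The forecaster expected a single concerted stage through one transition state.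

Unless the sentence names something else, read every energy as electronic energy at B3LYP-D3(BJ)/def2-SVP in the gas phase and every barrier as measured from the minimum at the reactant end of the path. The path computed for this step runs through the boat saddle point. Throughout, bond orders are Wiberg bond orders in the IAO basis.

For C4-C9 and C3-C7, the point at 25% of the stretch of the path in which the bonds change has an electronic energy at B3LYP-D3(BJ)/def2-SVP in the gas phase of 28.2 kcal/mol above the minimum at the reactant end of the path, with 2.58 Å for C4-C9 (bond order 0.10), 2.00 Å for C3-C7 (0.67).

Where does the transition state lie? The transition state comes at 49% of the stretch of the path in which the bonds change.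

How far have the two bonds come there? The blind forecast that the transition state would be central holds: early or late is judged here by the bond orders: on average the two forming and breaking bonds have come 48% of their way at the transition state (early under 40%, late over 60%), which makes it central; the place on the way, in per cent of the stretch, is a second measure.

How many stages does the path have? The blind forecast that the path would run in one stage holds: the path has a single stage.

Do C3-C7 and C4-C9 change together or one after the other? The forecast that C3-C7 would change before C4-C9 along the path holds: along the path C3-C7 changes before C4-C9. C3-C7 reaches half of its change at 40% of the stretch of the path in which the bonds change, and C4-C9 reaches half of its change at 61% of that stretch.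

How high is the barrier? The calculation gives a 43.2 kcal/mol barrier in electronic energy above the minimum at the reactant end of the path at ωB97M-V/def2-TZVP//B3LYP-D3(BJ)/def2-SVP in the gas phase, beside a 34.0 kcal/mol barrier in electronic energy above the minimum at the reactant end of the path at B3LYP-D3(BJ)/def2-SVP in the gas phase. The blind forecast of 37.0 kcal/mol for the barrier in electronic energy above the minimum at the reactant end of the path at B3LYP-D3(BJ)/def2-SVP in the gas phase proved 3.0 kcal/mol too high.

Then, for C4-C9 and C3-C7, the point at 97% of the stretch of the path in which the bonds change has an electronic energy at B3LYP-D3(BJ)/def2-SVP in the gas phase of 12.2 kcal/mol above the minimum at the reactant end of the path, with 1.71 Å for C4-C9 (bond order 0.89), 2.66 Å for C3-C7 (0.03). The point at 97% of that stretch is not the path's end: its energy stands 18.2 kcal/mol above the minimum at the product end of the path. The step has a reaction energy of -6.0 kcal/mol in electronic energy between the minima at the two ends of the path at B3LYP-D3(BJ)/def2-SVP in the gas phase.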